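`COc1cc[c:7](-[c:9]2[n:1][o:4][c:8](=O)[o:6]2)cc1>>COc1cc[c:7]([N:1]=[C:9]=[O:6])cc1.O=[C:8]=[O:4]`

`O=[N+]([O-])c1ccc[c:7](-[c:9]2[n:1][o:4][c:8](=O)[o:6]2)c1>>O=[C:8]=[O:4].O=[N+]([O-])c1ccc[c:7]([N:1]=[C:9]=[O:6])c1`

The pair shown is made of two reactions of a single class: from left to right as drawn, a loss of carbon dioxide from a dioxazolone to an isocyanate (the Lossen type) each time.

The single change between the two structures is the aryl group on C9: the 4-methoxyphenyl member carries a 4-methoxyphenyl group there, the 3-nitrophenyl member a 3-nitrophenyl group. The left-hand side of each reaction holds one molecule, a five-membered ring of C9, N1, O4, C8 and O6, with an exocyclic oxygen doubly bonded to C8 and the aryl group joined to C9 through its ring carbon C7. The right-hand side holds two molecules: the aryl isocyanate, with the chain C7, N1, C9, O6, and carbon dioxide, made of C8, O4 and the exocyclic oxygen. In both members the new bond C7-N1 forms. Three bonds break: C7-C9, N1-O4 and C8-O6. C9-O6 rises to a double bond, and O4-C8 rises to a double bond. The five-membered ring is gone on the right-hand side. The aryl group stands on an atom whose bonds change on each side: on C9 on the left, on N1 on the right. Its ring carbon C7 is itself such an atom. The methoxy group stands para to C7 in the 4-methoxyphenyl member, the nitro group meta to C7 in the 3-nitrophenyl member, on both sides of the reaction, and each lies further off from the atoms whose bonds change.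

For both members the reaction energy is taken between the separate, relaxed molecules of the two sides, right-hand side less left-hand side; the structures of reactants and products were optimised once, in the gas phase, and both media use them; only the medium changes; the reaction energies stay electronic and at B3LYP-D3(BJ)/def2-SVP; two reaction energies within 1.0 kcal/mol of each other are too close to call; otherwise the more negative one is named as the lower. The reaction energies in the gas phase are -38.9 kcal/mol (the 4-methoxyphenyl member) and -42.4 kcal/mol (the 3-nitrophenyl member); the 3-nitrophenyl member's reaction energy is the lower of the two, by 3.5 kcal/mol. The 4-methoxyphenyl member has a reaction energy of -38.3 kcal/mol in a conductor-like polarizable continuum model of toluene, the 3-nitrophenyl member one of -41.9 kcal/mol; the 3-nitrophenyl member's reaction energy is the lower of the two, by 3.6 kcal/mol. The 3-nitrophenyl member's reaction energy less the 4-methoxyphenyl member's equals the energy of an exchange on paper, in which the 3-nitrophenyl member's reaction runs forwards and the 4-methoxyphenyl member's backwards. From the gas phase to the conductor-like model of toluene, +0.6 kcal/mol is the shift of the 4-methoxyphenyl member's reaction energy and +0.5 kcal/mol that of the 3-nitrophenyl member's: the difference goes from -3.5 kcal/mol to -3.6 kcal/mol, a change of 0.1 kcal/mol. From 190 reactions of this class 269 pairs were formed and counted: by size, reaction energies shift by 0.6 kcal/mol in the median and differences change by 0.1 kcal/mol; eight in ten differences change by no more than 0.3 kcal/mol; of 104 pairs with a lower member in the gas phase, that member is still the lower in the conductor-like model of toluene in 100, the other one in none, and the call is too close in 4; that count includes this pair. On a further pair from this class, take the difference as it stands in the gas phase and use that value in the conductor-like model of toluene: eight pairs out of ten stay within 0.3 kcal/mol; in 100 of the 104 ranked pairs the lower member stays the same; the 0.1 kcal/mol of a difference compares with 0.6 kcal/mol for a reaction energy on its own: at least double; the counts compare one setting with the other and give no verdict on the continuum model. This pair's own difference changes by 0.1 kcal/mol between the two settings, within the rule's 0.3 kcal/mol; in the gas phase as in the conductor-like model of toluene, the lower reaction energy belongs to the 3-nitrophenyl member.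

How often such an estimate holds was counted on some computed cases of the class; for further cases it may hold less often.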